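Of the bonds in `O=[C:2]1[CH:1]=[C:7](C(F)F)[CH2:3]1>>O=[C:2]=[CH:1][C:7](C(F)F)=[CH2:3]`, C2-C3 has to break, and no new bond between separate atoms has to be made. In the drawing, C2-C1 rises to a double bond, C7-C3 rises to a double bond, and C1-C7 drops to a single bond. The reactant `O=[C:2]1[CH:1]=[C:7](C(F)F)[CH2:3]1` is a four-membered ring with one carbonyl group and one carbon-carbon double bond. C2 bears the carbonyl oxygen, C3 is the ring methylene, and C7 bears the difluoromethyl group. Cutting C2-C3 leaves C2 joined to C1 and C3 joined to C7, so the ring carbons end up in an open chain. As drawn, from left to right, this step is an electrocyclic ring opening of a cyclobutenone to a vinylketene.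

How high is the climb to the saddle point? From which point is it counted? Does the number move when other levels are applied to the same structures, or when a continuum surrounds the molecule? For the energies that follow, the level is ωB97M-V/def2-TZVP//B3LYP-D3(BJ)/def2-SVP in the gas phase, the energies are given in electronic energy and a barrier is counted from the reactant at its lowest located minimum, unless something else is named. The calculation gives a 28.2 kcal/mol barrier at ωB97M-V/def2-TZVP//B3LYP-D3(BJ)/def2-SVP in the gas phase, in electronic energy, above the reactant at its lowest located minimum. The minimum at the reactant end of the path is a starting point of its own, and the count from there yields a 28.2 kcal/mol barrier at ωB97M-V/def2-TZVP//B3LYP-D3(BJ)/def2-SVP in the gas phase, in electronic energy, above the minimum at the reactant end of the path.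

Now the levels can be placed side by side. One set of structures, the saddle point and the minima on both sides as optimised at B3LYP-D3(BJ)/def2-SVP, gives a barrier in electronic energy above the reactant at its lowest located minimum in the gas phase of 25.2 kcal/mol at B3LYP-D3(BJ)/def2-SVP, 27.8 kcal/mol at M06-2X/6-311+G(d,p), 29.5 kcal/mol at ωB97X-D/6-311+G(d,p), 30.2 kcal/mol at ωB97X-D/def2-SVP and 28.2 kcal/mol at ωB97M-V/def2-TZVP. Each entry can also be read as a shift from the level that produced the geometries. For the first pair, going from B3LYP-D3(BJ)/def2-SVP to M06-2X/6-311+G(d,p)//B3LYP-D3(BJ)/def2-SVP, in electronic energy in the gas phase, raises the barrier, counted from the reactant at its lowest located minimum, by 2.6 kcal/mol. In the next comparison, going from B3LYP-D3(BJ)/def2-SVP to ωB97X-D/6-311+G(d,p)//B3LYP-D3(BJ)/def2-SVP, in electronic energy in the gas phase, raises the barrier, counted from the reactant at its lowest located minimum, by 4.3 kcal/mol. In the remaining comparison, going from B3LYP-D3(BJ)/def2-SVP to ωB97X-D/def2-SVP//B3LYP-D3(BJ)/def2-SVP, in electronic energy in the gas phase, raises the barrier, counted from the reactant at its lowest located minimum, by 5.0 kcal/mol.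

What does a continuum do to the count? With the polar solvent, at B3LYP-D3(BJ)/def2-SVP, in electronic energy, a conductor-like polarizable continuum model of acetonitrile in place of the gas phase raises the barrier, counted from the reactant at its lowest located minimum, by 1.6 kcal/mol. The second model of that solvent is a separate case: at B3LYP-D3(BJ)/def2-SVP, in electronic energy, the SMD (solvation model based on density) continuum model of acetonitrile in place of the gas phase raises the barrier, counted from the reactant at its lowest located minimum, by 2.5 kcal/mol. Turning to the other solvent, at B3LYP-D3(BJ)/def2-SVP, in electronic energy, a conductor-like polarizable continuum model of toluene in place of the gas phase moves the barrier, counted from the reactant at its lowest located minimum, by 0.9 kcal/mol: the two values count as about the same. Under the remaining model, at B3LYP-D3(BJ)/def2-SVP, in electronic energy, the SMD (solvation model based on density) continuum model of toluene in place of the gas phase raises the barrier, counted from the reactant at its lowest located minimum, by 1.9 kcal/mol.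

Where does the path end, at the open chain `C=C(C=C=O)C(F)F`? The step has a -5.3 kcal/mol reaction energy at B3LYP-D3(BJ)/def2-SVP in the gas phase, in electronic energy, between the minima at the two ends of the path. The path shows a -3.1 kcal/mol reaction energy at ωB97M-V/def2-TZVP//B3LYP-D3(BJ)/def2-SVP in the gas phase, in electronic energy, between the minima at the two ends of the path.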